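The groups at the reacting atoms can be read from the reaction as drawn, `Fc1ccc([C@H:5]([CH:4]=[CH2:2])[O:6][C:7]#[N:3])cc1>>Fc1ccc(/[CH:5]=[CH:4]/[CH2:2][N:3]=[C:7]=[O:6])cc1`. As drawn, from left to right, this step is a [3,3]-sigmatropic rearrangement of an allylic cyanate or thiocyanate to an isocyanate or isothiocyanate. In the reactant, C5 is a stereocentre with four different substituents: one hydrogen, a para-fluorophenyl ring, the vinyl group made up of C4 and C2, and O6. The fluorine stands on the ring opposite the carbon that joins C5, and neither it nor any ring carbon is among the reacting atoms. C4 bears one hydrogen and C2, the methylene end of the vinyl group, bears two. O6 links C5 to C7, and C7 is tied to N3 by a triple bond, so a cyano group sits on the oxygen and neither C7 nor N3 carries a further substituent. The atoms that take part are C2, C4, C5, O6, C7 and N3, a chain in the reactant whose two ends, C2 and N3, are unbonded as drawn. At the saddle point these reacting atoms form a ring of six atoms. One bond forms and one breaks: N3-C2 forms, joining the two ends of that chain, and O6-C5 breaks, which separates the oxygen from the benzylic carbon. Four further bonds change in the same step. C7-O6 rises to a double bond and C5-C4 rises to a double bond, while N3-C7 drops to a double bond and C4-C2 drops to a single bond. The product carries an isocyanate group on C2, with C7 double-bonded to both N3 and O6. The stereocentre of the reactant has become one end of an E double bond, C5-C4, with the para-fluorophenyl ring on C5. The geometries come from B3LYP-D3(BJ)/def2-SVP; the barriers, electronic energies in the gas phase, count from the reactant at its lowest located minimum. At B3LYP-D3(BJ)/def2-SVP this step's barrier is 9.7 kcal/mol, at B3LYP-D3(BJ)/def2-TZVP 6.9 kcal/mol: a move by -2.8 kcal/mol. That move has a median of -2.1 kcal/mol in its class (165 steps computed alike) and runs from -2.6 kcal/mol to -0.8 kcal/mol in eight of ten: this step lies under the lower end of that span. What to allow for on a next step of this class computed alike: 1.3 kcal/mol around the barrier at B3LYP-D3(BJ)/def2-SVP with the class's median added, as in eight of ten or more of these steps. On this step itself 9.7 kcal/mol with the median added gives 7.6 kcal/mol, 0.7 kcal/mol from the 6.9 kcal/mol at B3LYP-D3(BJ)/def2-TZVP: within that allowance; that allowance is the span's longer side: a step can lie beyond the nearer end of the span and within the allowance; with nothing added the two barriers lie 2.8 kcal/mol apart; this step is one of the 165 steps counted.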